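How high is the barrier of this step, and which of the many numbers quoted for one saddle point deserves that name?

Start with the drawing: `C[c:4]1nc[cH:8][n:5][n:6]1.CS[C:1]#[C:7]C>>CS[c:1]1[c:4](C)nc[cH:8][c:7]1C.[N:5]#[N:6]`. In the ring on the left, a methyl group sits on C4, which lies between N6 and the unlabelled ring nitrogen. C8 carries a hydrogen and is bonded to N5, and N5 is bonded to N6. On the alkyne, C1 bears the methylthio group and C7 bears a methyl group. The bonds that form are C4-C1 and C8-C7, and the bonds that break are C4-N6 and N5-C8. N5 and N6 leave as dinitrogen.

As drawn, from left to right, this step is a Diels-Alder reaction of a triazine or pyridazine with an alkyne in which dinitrogen leaves in the same kinetic step. From the saddle point the path followed at this level leads down to the aromatic ring and N2 and passes the bicyclic adduct's geometry without stopping at a minimum.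

From these structures one would expect the methylthio group to act as a strong donor into the alkyne. The forecaster reasoned that this donor would raise the highest occupied orbital of the alkyne and suit it to the low-lying vacant orbital of the nitrogen-rich ring. The forecaster argued that a very willing ring should make up for an alkyne being a somewhat poorer partner. For the overall energy change, it reasoned that two strong carbon-carbon bonds, a strongly aromatic ring and free dinitrogen should all pull downhill. It thought that the lost alkyne pi bond would count against them.

Let us fix the convention: unless something else is named, an energy here is an electronic energy at ωB97M-V/def2-TZVP on geometries from B3LYP-D3(BJ)/def2-SVP in the gas phase, and a barrier is counted from the separated molecules. The calculation gives a barrier of 26.5 kcal/mol in electronic energy above the separated molecules at ωB97M-V/def2-TZVP//B3LYP-D3(BJ)/def2-SVP in the gas phase. Concerning this height, the blind forecast of 23.0 kcal/mol for the barrier in electronic energy above the separated molecules at ωB97M-V/def2-TZVP//B3LYP-D3(BJ)/def2-SVP in the gas phase came out 3.5 kcal/mol too low.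

Now climb the ladder of energies. Next stands a barrier of 27.7 kcal/mol in electronic energy with zero-point energy above the separated molecules at ωB97M-V/def2-TZVP//B3LYP-D3(BJ)/def2-SVP in the gas phase. Enthalpy brings a barrier of 26.8 kcal/mol in enthalpy above the separated molecules at ωB97M-V/def2-TZVP//B3LYP-D3(BJ)/def2-SVP in the gas phase. The step to free energy brings a barrier of 42.0 kcal/mol in free energy (harmonic, 1 atm) above the separated molecules at ωB97M-V/def2-TZVP//B3LYP-D3(BJ)/def2-SVP in the gas phase.

The treatment of low modes after Grimme gives each vibration an entropy between that of a harmonic oscillator and that of a free rotor, closer to the rotor the softer the vibration, while zero-point energy and enthalpy stay harmonic. That treatment yields a barrier of 41.9 kcal/mol in free energy (low modes after Grimme, 1 atm) above the separated molecules at ωB97M-V/def2-TZVP//B3LYP-D3(BJ)/def2-SVP in the gas phase. The standard state comes last, with a barrier of 40.1 kcal/mol in free energy (harmonic, 1 M) above the separated molecules at ωB97M-V/def2-TZVP//B3LYP-D3(BJ)/def2-SVP in the gas phase. With both changes in place we reach a barrier of 40.0 kcal/mol in free energy (low modes after Grimme, 1 M) above the separated molecules at ωB97M-V/def2-TZVP//B3LYP-D3(BJ)/def2-SVP in the gas phase.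

Now move the zero to the minimum at the reactant end of the path, where the two molecules sit as a complex. From that starting point we find a barrier of 32.5 kcal/mol in electronic energy above the complex of the two partners at ωB97M-V/def2-TZVP//B3LYP-D3(BJ)/def2-SVP in the gas phase. Its free-energy counterpart is a barrier of 35.9 kcal/mol in free energy (harmonic, 1 atm) above the complex of the two partners at ωB97M-V/def2-TZVP//B3LYP-D3(BJ)/def2-SVP in the gas phase. The Grimme treatment offers a barrier of 34.5 kcal/mol in free energy (low modes after Grimme, 1 atm) above the complex of the two partners at ωB97M-V/def2-TZVP//B3LYP-D3(BJ)/def2-SVP in the gas phase.

The gap between the two zeros can also be stated directly. Counted from the complex of the two partners the barrier in electronic energy at B3LYP-D3(BJ)/def2-SVP in the gas phase is 9.1 kcal/mol higher than counted from the separated molecules. Keep basis-set superposition in mind: with a double-zeta basis, partners that sit close use each other's basis functions, so the complex and the saddle point both come out a few kcal/mol too low relative to the separated molecules.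

Where does the step lead? The smaller basis gives a reaction energy in electronic energy between the minima at the two ends of the path at B3LYP-D3(BJ)/def2-SVP in the gas phase that comes to -88.5 kcal/mol. The path ends with a reaction energy in electronic energy between the minima at the two ends of the path at ωB97M-V/def2-TZVP//B3LYP-D3(BJ)/def2-SVP in the gas phase that comes to -92.6 kcal/mol. The free molecules show a reaction energy in electronic energy between the separate, relaxed molecules of the two sides at ωB97M-V/def2-TZVP//B3LYP-D3(BJ)/def2-SVP in the gas phase that comes to -96.4 kcal/mol. The blind forecast of -78.0 kcal/mol for the reaction energy in electronic energy between the separate, relaxed molecules of the two sides at ωB97M-V/def2-TZVP//B3LYP-D3(BJ)/def2-SVP in the gas phase came out 18.4 kcal/mol too high.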